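Straight off the drawing, the reacting atoms carry an acyl group on one alkene carbon and a boron-bearing methylene on the other: `CCC(=O)/[CH:2]=[CH:8]/[CH2:5][B:3]1OCCO1>>CCC(=O)[C@@H:2]([CH:8]=[CH2:5])[B:3]1OCCO1`.

The step drawn here, read from left to right, is a 1,3-borotropic shift of an allylboron compound.

Reactant first, `CCC(=O)/[CH:2]=[CH:8]/[CH2:5][B:3]1OCCO1`. C2 is an alkene carbon with one hydrogen, and its other substituent is a propanoyl group: a ketone carbonyl with an ethyl group on its far side. C8 is the second alkene carbon, also with one hydrogen, and it is joined to C5, a methylene carbon. The alkene is drawn trans, with the propanoyl group and C5 on opposite sides. C5 carries B3. Counting along the chain from the boron gives B3, C5, C8, C2, then the carbonyl carbon.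

Besides C5, the boron is bonded to two oxygens. Its ring has five members: the boron, two oxygens and two methylene carbons, a cyclic ester of ethylene glycol. That ring stays intact across the arrow, and so does the propanoyl group. Reactant and product are isomers, and no hydrogen changes place: C5 has two on both sides, while C8 and C2 have one each.

Four bonds change, spread over the boron and three carbons. B3-C5 breaks. B3-C2 forms. C5-C8 rises to a double bond. C8-C2 drops to a single bond.

What is new in the product, `[CH2:5]=[CH:8][C@@H:2]([B:3]1OCCO1)C(=O)CC`: C2 is a stereocentre, drawn as one configuration, bearing hydrogen, the propanoyl group, B3 and a vinyl group made of C8 and C5, with C5 as its methylene end.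

The geometries come from B3LYP-D3(BJ)/def2-SVP; the barriers, electronic energies in the gas phase, count from the reactant at its lowest located minimum.

From B3LYP/def2-SVP to B3LYP-D3(BJ)/def2-SVP this step's barrier goes from 42.7 kcal/mol to 39.1 kcal/mol: by -3.6 kcal/mol.

The class's own record, 49 steps computed alike: a median move of -2.5 kcal/mol, eight of ten from -3.0 kcal/mol to -1.6 kcal/mol: this step lies under the lower end of that span.

What to allow for on a next step of this class computed alike: 0.9 kcal/mol around the barrier at B3LYP/def2-SVP with the class's median added, as in eight of ten or more of these steps.

For this step the sum did not come within the allowance: 40.2 kcal/mol, 1.1 kcal/mol from its barrier at B3LYP-D3(BJ)/def2-SVP; with nothing added the two barriers lie 3.6 kcal/mol apart; this step is itself among the 49 steps counted.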